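`COC(=O)C[C:6]#[N+:3][S-:9].CO[C:8](C)=[CH2:2]`

Bonds to make: C6-C2 and S9-C8. I write the step down: `COC(=O)C[C:6]#[N+:3][S-:9].CO[C:8](C)=[CH2:2]>>COC(=O)C[C:6]1=[N:3][S:9][C@@:8](C)(OC)[CH2:2]1`. C6 is bonded to N3, and N3 carries S9. C2 is the terminal methylene carbon of the alkene, and C8 is the alkene carbon bearing the methyl and methoxy groups. C6-N3 goes from a triple bond to a double bond. C2-C8 drops to a single bond. The product carries a five-membered ring. The step drawn here, read from left to right, is a 1,3-dipolar cycloaddition of a nitrile sulfide to an alkene.

How high is this step? Is that one number or several? Which kind of energy do I quote, and from which zero do I count? I fix a convention before I quote anything. Barriers are counted from the separated molecules; unless something else is named they are given in electronic energy, in the gas phase, at ωB97M-V/def2-TZVP//B3LYP-D3(BJ)/def2-SVP.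

I begin with the bare number. The calculation gives an 8.8 kcal/mol barrier in electronic energy above the separated molecules at ωB97M-V/def2-TZVP//B3LYP-D3(BJ)/def2-SVP in the gas phase.

Now I go through the energy terms one at a time. Zero-point energy is the vibrational energy that a molecule keeps even at the bottom of its potential well. With that term in place, I write down a 9.6 kcal/mol barrier in electronic energy with zero-point energy above the separated molecules at ωB97M-V/def2-TZVP//B3LYP-D3(BJ)/def2-SVP in the gas phase. For the next term at this saddle point I note a 9.4 kcal/mol barrier in enthalpy above the separated molecules at ωB97M-V/def2-TZVP//B3LYP-D3(BJ)/def2-SVP in the gas phase. One step on, the calculation has a 22.2 kcal/mol barrier in free energy (harmonic, 1 atm) above the separated molecules at ωB97M-V/def2-TZVP//B3LYP-D3(BJ)/def2-SVP in the gas phase. What about the low modes? Their treatment after Grimme brings a 23.0 kcal/mol barrier in free energy (low modes after Grimme, 1 atm) above the separated molecules at ωB97M-V/def2-TZVP//B3LYP-D3(BJ)/def2-SVP in the gas phase. And the standard state? I switch the reference and get a 21.1 kcal/mol barrier in free energy (low modes after Grimme, 1 M) above the separated molecules at ωB97M-V/def2-TZVP//B3LYP-D3(BJ)/def2-SVP in the gas phase. The harmonic treatment on that reference comes out as a 20.3 kcal/mol barrier in free energy (harmonic, 1 M) above the separated molecules at ωB97M-V/def2-TZVP//B3LYP-D3(BJ)/def2-SVP in the gas phase.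

The saddle point has stayed the same throughout. Now I move the zero. From where do I count, the separated molecules or the complex that they form? Counted from the complex of the two partners the barrier in electronic energy at B3LYP-D3(BJ)/def2-SVP in the gas phase is 9.3 kcal/mol higher than counted from the separated molecules. Keep basis-set superposition in mind: with a double-zeta basis, partners that sit close use each other's basis functions, so the complex and the saddle point both come out a few kcal/mol too low relative to the separated molecules. With the new zero, the step has a 15.3 kcal/mol barrier in electronic energy above the complex of the two partners at ωB97M-V/def2-TZVP//B3LYP-D3(BJ)/def2-SVP in the gas phase. Its free-energy counterpart with the Grimme treatment is a 16.2 kcal/mol barrier in free energy (low modes after Grimme, 1 atm) above the complex of the two partners at ωB97M-V/def2-TZVP//B3LYP-D3(BJ)/def2-SVP in the gas phase.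

Where does the step lead? The path shows a -36.5 kcal/mol reaction energy in electronic energy between the minima at the two ends of the path at B3LYP-D3(BJ)/def2-SVP in the gas phase. It also shows a -45.4 kcal/mol reaction energy in electronic energy between the minima at the two ends of the path at ωB97M-V/def2-TZVP//B3LYP-D3(BJ)/def2-SVP in the gas phase.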